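`Fc1c(F)c(F)c([N:6]=[N+:2]=[N-:4])c(F)c1F.O=[N+]([O-])[C:9]1=[CH:5]CCC1`

The azide carries a pentafluorophenyl ring on N6, with N2 in the centre and N4 bare at the far end. The alkene is the double bond C5-C9 of a five-membered carbon ring: C9 bears the nitro group, and C5 bears one hydrogen. The reaction as drawn is `Fc1c(F)c(F)c([N:6]=[N+:2]=[N-:4])c(F)c1F.O=[N+]([O-])[C:9]1=[CH:5]CCC1>>O=[N+]([O-])[C@:9]12CCC[C@H:5]1[N:6](c1c(F)c(F)c(F)c(F)c1F)[N:2]=[N:4]2`. As drawn, from left to right, this step is a 1,3-dipolar cycloaddition of an azide to an alkene. N6-C5 forms and N4-C9 forms, and C5-C9 and N2-N6 each drop to a single bond. The new ring holds three nitrogens and two carbons and shares an edge with the carbon ring.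

How high should the climb be? The forecaster reasoned that both partners were electron-poor. It thought that the frontier orbitals would therefore match imperfectly. The forecaster expected a further cost from C9 becoming a quaternary centre. Against that, the ring double bond should be reactive, and the nitro group should lower the alkene orbital enough to help. The forecaster judged that the barrier would lie somewhat below that of an unactivated aryl azide with a plain alkene. Two sigma bonds replacing two pi bonds should pay strongly, and the forecaster expected a clearly downhill step. The forecaster thought that lost nitro conjugation and the fused bicycle would take some of that back.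

Now the calculation. The level is ωB97M-V/def2-TZVP//B3LYP-D3(BJ)/def2-SVP in the gas phase, the energies are given in electronic energy and a barrier is counted from the separated molecules, unless something else is named. The saddle point comes out with a 13.7 kcal/mol barrier at ωB97M-V/def2-TZVP//B3LYP-D3(BJ)/def2-SVP in the gas phase, in electronic energy, above the separated molecules. Concerning the height of this climb, the blind forecast of 19.0 kcal/mol for the barrier in electronic energy above the separated molecules at ωB97M-V/def2-TZVP//B3LYP-D3(BJ)/def2-SVP in the gas phase was 5.3 kcal/mol too high. Other levels can be applied to the same structures. Keeping the structures of the saddle point and of the minima on both sides as B3LYP-D3(BJ)/def2-SVP gave them, the barrier in electronic energy above the separated molecules in the gas phase is 8.3 kcal/mol at B3LYP-D3(BJ)/def2-SVP, 7.4 kcal/mol at B3LYP-D3(BJ)/6-31G(d), 12.5 kcal/mol at M06-2X/6-311+G(d,p) and 13.7 kcal/mol at ωB97M-V/def2-TZVP. The same comparison can be put as shifts. Going from B3LYP-D3(BJ)/def2-SVP to B3LYP-D3(BJ)/6-31G(d)//B3LYP-D3(BJ)/def2-SVP, in electronic energy in the gas phase, moves the barrier, counted from the separated molecules, by 0.9 kcal/mol: the two values count as about the same. Going from B3LYP-D3(BJ)/def2-SVP to M06-2X/6-311+G(d,p)//B3LYP-D3(BJ)/def2-SVP, in electronic energy in the gas phase, raises the barrier, counted from the separated molecules, by 4.2 kcal/mol.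

The path closes with a -24.3 kcal/mol reaction energy at ωB97M-V/def2-TZVP//B3LYP-D3(BJ)/def2-SVP in the gas phase, in electronic energy, between the minima at the two ends of the path. The same ends show a -16.7 kcal/mol reaction energy at B3LYP-D3(BJ)/def2-SVP in the gas phase, in electronic energy, between the minima at the two ends of the path. The step also has a -32.9 kcal/mol reaction energy at ωB97M-V/def2-TZVP//B3LYP-D3(BJ)/def2-SVP in the gas phase, in electronic energy, between the separate, relaxed molecules of the two sides. The blind forecast of -30.0 kcal/mol for the reaction energy in electronic energy between the separate, relaxed molecules of the two sides at ωB97M-V/def2-TZVP//B3LYP-D3(BJ)/def2-SVP in the gas phase was 2.9 kcal/mol too high.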